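`COC(=O)[C:5]#[N+:1][N-:8]C.C/[CH:6]=[CH:2]\CC#N`

The bonds of this step change in a ring of five atoms, C5, N1, N8, C6 and C2, and the reaction as drawn is `COC(=O)[C:5]#[N+:1][N-:8]C.C/[CH:6]=[CH:2]\CC#N>>COC(=O)[C:5]1=[N:1][N:8](C)[C@H:6](C)[C@@H:2]1CC#N`. The step drawn here, read from left to right, is a 1,3-dipolar cycloaddition of a nitrile imine to an alkene. In the drawing, C5 carries the ester group and N8 a methyl group, while C6 carries a methyl group and C2 the side chain with the cyano group. The new bonds are C5-C2 and N8-C6, and C2-C6 drops to a single bond. C5-N1, drawn triple on the left, is drawn double in the product. How high is the barrier of this one saddle point, and what does that number mean? Which kind of energy is quoted, and from which zero is it counted?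

The setting, unless another is named: electronic energy, ωB97M-V/def2-TZVP//B3LYP-D3(BJ)/def2-SVP, the gas phase, with a barrier measured from the separated molecules. In that setting the step has a barrier that comes to 5.0 kcal/mol in electronic energy above the separated molecules at ωB97M-V/def2-TZVP//B3LYP-D3(BJ)/def2-SVP in the gas phase. The first correction brings a barrier that comes to 5.6 kcal/mol in electronic energy with zero-point energy above the separated molecules at ωB97M-V/def2-TZVP//B3LYP-D3(BJ)/def2-SVP in the gas phase. The next brings a barrier that comes to 5.3 kcal/mol in enthalpy above the separated molecules at ωB97M-V/def2-TZVP//B3LYP-D3(BJ)/def2-SVP in the gas phase. The free energy of activation is the difference in Gibbs free energy between the transition state and the reactants at a stated temperature and standard state, the quantity that enters the rate of a step. For this saddle point the calculation has a barrier that comes to 18.4 kcal/mol in free energy (harmonic, 1 atm) above the separated molecules at ωB97M-V/def2-TZVP//B3LYP-D3(BJ)/def2-SVP in the gas phase. Another treatment of the vibrations leaves a barrier that comes to 19.2 kcal/mol in free energy (low modes after Grimme, 1 atm) above the separated molecules at ωB97M-V/def2-TZVP//B3LYP-D3(BJ)/def2-SVP in the gas phase. A new standard state gives a barrier that comes to 16.5 kcal/mol in free energy (harmonic, 1 M) above the separated molecules at ωB97M-V/def2-TZVP//B3LYP-D3(BJ)/def2-SVP in the gas phase. With both changes, the count stands at a barrier that comes to 17.3 kcal/mol in free energy (low modes after Grimme, 1 M) above the separated molecules at ωB97M-V/def2-TZVP//B3LYP-D3(BJ)/def2-SVP in the gas phase.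

All of these count from the separated molecules. What becomes of the barrier when the count starts elsewhere? The climb then is a barrier that comes to 14.8 kcal/mol in electronic energy above the complex of the two partners at ωB97M-V/def2-TZVP//B3LYP-D3(BJ)/def2-SVP in the gas phase. Beside it stands a barrier that comes to 15.5 kcal/mol in free energy (harmonic, 1 M) above the complex of the two partners at ωB97M-V/def2-TZVP//B3LYP-D3(BJ)/def2-SVP in the gas phase. How far apart do the two zeros lie at the level of the geometries? Counted from the complex of the two partners the barrier in electronic energy at B3LYP-D3(BJ)/def2-SVP in the gas phase is 12.0 kcal/mol higher than counted from the separated molecules. One caution: in a basis of this size each partner borrows the other's basis functions once the two are close, which lowers the complex and the transition state by a few kcal/mol against the separated molecules (basis-set superposition).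

One more starting point remains, the minimum at the reactant end of the path. Where does the step lead? It leads to the ring of `COC(=O)C1=NN(C)[C@H](C)[C@@H]1CC#N`. The step has a reaction energy that comes to -64.5 kcal/mol in electronic energy between the minima at the two ends of the path at ωB97M-V/def2-TZVP//B3LYP-D3(BJ)/def2-SVP in the gas phase. The step also has a reaction energy that comes to -58.9 kcal/mol in electronic energy between the minima at the two ends of the path at B3LYP-D3(BJ)/def2-SVP in the gas phase.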